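`O=[S@@:4]1[CH2:3][CH:7]=[CH:5][CH2:2][O:1]1>>O=[S:4]=[O:1].[CH2:3]=[CH:7][CH:5]=[CH2:2]`

`O=[S@@:4]1[CH2:3][C:7](c2cccc(F)c2)=[CH:5][CH2:2][O:1]1>>O=[S:4]=[O:1].Fc1cccc([C:7](=[CH2:3])[CH:5]=[CH2:2])c1`

The two reactions drawn here belong to one class: read from left to right, each is a retro-hetero-Diels-Alder loss of sulfur dioxide from a sultine to a diene.

The two structures differ at one position: C7 carries a hydrogen atom in the hydrogen member and a 3-fluorophenyl group in the 3-fluorophenyl member. Each reactant is a six-membered ring of O1, S4, C3, C7, C5 and C2. The sulfur atom S4 is a stereocentre that bears an exocyclic oxygen atom besides its ring bonds to O1 and C3. The ring double bond joins C7 and C5, and C2 and C3 are methylene carbons. Two bonds break in both members: C3-S4 and C2-O1. No new connection between atoms is drawn. C3-C7 rises to a double bond, C5-C2 rises to a double bond, O1-S4 rises to a double bond, and C7-C5 drops to a single bond. The changed group stands on C7, which loses no neighbour of its own and is bonded to C3, the carbon that loses S4. The products are sulfur dioxide, made up of S4, O1 and the exocyclic oxygen atom, and a diene with the chain C3, C7, C5, C2. That diene is butadiene for the hydrogen member and carries the 3-fluorophenyl group on C7 for the 3-fluorophenyl member.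

The two barriers have the same kind of zero: the reactant at its lowest located minimum; each structure is the one optimised in the gas phase, with the solvent model added by a single-point calculation; which barrier is the lower is said only for gaps over 1.0 kcal/mol; the kind of energy and the level stay the same throughout: electronic energy, at B3LYP-D3(BJ)/def2-SVP.

For the hydrogen member the barrier in the gas phase is 21.5 kcal/mol, for the 3-fluorophenyl member it is 19.1 kcal/mol: the 3-fluorophenyl member has the lower barrier, by 2.4 kcal/mol.

The hydrogen member comes to a barrier of 21.3 kcal/mol in a conductor-like polarizable continuum model of acetonitrile, the 3-fluorophenyl member to one of 19.1 kcal/mol: the two lie 2.2 kcal/mol apart, and the 3-fluorophenyl member has the lower barrier.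

With the change of medium the hydrogen member's barrier moves by -0.2 kcal/mol and the 3-fluorophenyl member's by 0.0 kcal/mol; the 3-fluorophenyl member's barrier less the hydrogen member's makes a gap of -2.4 kcal/mol before the change and of -2.2 kcal/mol after, a move of 0.2 kcal/mol.

Among 240 counted pairs that 221 reactions of the class form, a single barrier moves by a median of 0.5 kcal/mol, the gap of a pair by a median of 0.3 kcal/mol, signs left aside; eight of ten gaps stay within 0.7 kcal/mol; counted over the 117 pairs whose gap is called in the gas phase: the same order in the conductor-like model of acetonitrile in 109, the other order in none, too close to call in 8; this pair is among those counted.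

If a further pair of this class is in question, take the gap in the gas phase as the estimate of the gap in the conductor-like model of acetonitrile, usually to within 0.7 kcal/mol; a single barrier moves further, though by less than twice as much: 0.5 kcal/mol in the median against 0.3 kcal/mol; these numbers are on the change of medium alone, not on how true the continuum model is.

The gap of this pair moves by 0.2 kcal/mol, which lies within the 0.7 kcal/mol that covers eight cases of ten; the pair's order holds: the 3-fluorophenyl member has the lower barrier in the gas phase and in the conductor-like model of acetonitrile.

How often such an estimate holds was counted on some computed cases of the class; for further cases it may hold less often.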